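Take the step as drawn: `CCC[C:1]([CH:9]=[CH2:3])=[CH2:7].O=[N+]([O-])[CH:5]=[CH2:2]>>CCC[C:1]1=[CH:9][CH2:3][C@@H:5]([N+](=O)[O-])[CH2:2][CH2:7]1`. What sits on the atoms that react? In the left-hand molecule, C1 carries a propyl group. C1 is bonded to C7 and to C9, and C9 is bonded to C3, so you are looking at a chain of four carbons whose ends, C3 and C7, are methylene groups. In the right-hand molecule, C5 carries a nitro group, and its neighbour C2 is a methylene end.

Now join the two. C3-C5 forms and C7-C2 forms, and the product has a ring of six carbons. C3-C9 drops to a single bond, C1-C7 drops to a single bond, C5-C2 drops to a single bond, and C9-C1 rises to a double bond. As drawn, from left to right, this step is a Diels-Alder reaction.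

What would you say from the structures alone? The forecaster reasoned that the nitro group would be a strong electron acceptor and would make this alkene highly reactive toward an alkyl-substituted diene. The barrier should then lie well below that of an unactivated alkene with butadiene. For the whole step, the forecaster reasoned that two pi bonds would be traded for two sigma bonds and a ring. The step should then be strongly exothermic. The nitro group should not alter this much, and the alkyl substituent should slightly stabilise the new ring alkene.

So how high is the climb? Before you quote any energy, you need its terms: unless something else is named, an energy here is an electronic energy at ωB97M-V/def2-TZVP on geometries from B3LYP-D3(BJ)/def2-SVP in the gas phase and a barrier is counted from the separated molecules. This saddle point has a barrier that comes to 13.9 kcal/mol above the separated molecules, in electronic energy at ωB97M-V/def2-TZVP//B3LYP-D3(BJ)/def2-SVP in the gas phase. The blind forecast of 14.0 kcal/mol for the barrier in electronic energy above the separated molecules at ωB97M-V/def2-TZVP//B3LYP-D3(BJ)/def2-SVP in the gas phase was 0.1 kcal/mol too high, which counts as a hit.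

What do other levels make of the same structures? With the saddle point and the minima on both sides kept as optimised at B3LYP-D3(BJ)/def2-SVP, the barrier in electronic energy above the separated molecules in the gas phase comes to 6.1 kcal/mol at B3LYP-D3(BJ)/def2-SVP, 7.9 kcal/mol at PBE0-D3(BJ)/def2-TZVP, 10.7 kcal/mol at ωB97X-D/def2-SVP and 13.9 kcal/mol at ωB97M-V/def2-TZVP. Now take the comparisons one at a time, each against the level that supplied the geometries. From B3LYP-D3(BJ)/def2-SVP to PBE0-D3(BJ)/def2-TZVP//B3LYP-D3(BJ)/def2-SVP the barrier, counted from the separated molecules, rises by 1.8 kcal/mol; both barriers are in electronic energy in the gas phase. The next comparison keeps the same structures: from B3LYP-D3(BJ)/def2-SVP to ωB97X-D/def2-SVP//B3LYP-D3(BJ)/def2-SVP the barrier, counted from the separated molecules, rises by 4.6 kcal/mol; both barriers are in electronic energy in the gas phase.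

And where does the step lead? The step shows a -47.8 kcal/mol reaction energy between the minima at the two ends of the path, in electronic energy at B3LYP-D3(BJ)/def2-SVP in the gas phase. It also shows a -49.3 kcal/mol reaction energy between the minima at the two ends of the path, in electronic energy at ωB97M-V/def2-TZVP//B3LYP-D3(BJ)/def2-SVP in the gas phase. The two sides show a -52.3 kcal/mol reaction energy between the separate, relaxed molecules of the two sides, in electronic energy at ωB97M-V/def2-TZVP//B3LYP-D3(BJ)/def2-SVP in the gas phase. The blind forecast of -41.0 kcal/mol for the reaction energy in electronic energy between the separate, relaxed molecules of the two sides at ωB97M-V/def2-TZVP//B3LYP-D3(BJ)/def2-SVP in the gas phase was 11.3 kcal/mol too high.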